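In `O=[N+]([O-])c1ccc([C:7]#[N+:1][CH2-:4])cc1.C[C:6]#[CH:2]>>C[C:6]1=[CH:2][C:7](c2ccc([N+](=O)[O-])cc2)=[N:1][CH2:4]1` the bonds to be made are C7-C2 and C4-C6, and no bond is broken outright. As drawn, from left to right, this step is a 1,3-dipolar cycloaddition of a nitrile ylide to an alkyne. The ylide `[CH2-:4][N+:1]#[C:7]c1ccc([N+](=O)[O-])cc1` has three reacting atoms in a chain: C7, N1 and C4. C7 is joined to N1 by a triple bond and also carries a benzene ring, which has a nitro group para to C7. N1 bears a formal positive charge. C4, a methylene end with two hydrogens, bears a formal negative charge. The alkyne `[CH:2]#[C:6]C` is propyne: its triple bond joins C2, which carries one hydrogen, to C6, which carries a methyl group. C7-N1 drops to a double bond, and C2-C6 drops to a double bond. The product `C[C:6]1=[CH:2][C:7](c2ccc([N+](=O)[O-])cc2)=[N:1][CH2:4]1` is a five-membered ring, with its atoms in the order C7, N1, C4, C6, C2. The formal charges on N1 and C4 are gone from this structure, and N1 carries no hydrogen. C4 is now a ring methylene bonded to N1 and C6. In the ring, the methyl-bearing C6 stands next to C4, and the hydrogen-bearing C2 stands next to C7, the carbon with the nitrophenyl group. Nothing was optimised in a solvent model: the gas-phase geometries are kept, and the energy in such a model is computed on them as they are; the level is B3LYP-D3(BJ)/def2-SVP throughout, and the kind of energy is electronic; barriers are heights above the separated molecules. The barrier of this step is 7.2 kcal/mol in the gas phase, 9.1 kcal/mol in a conductor-like polarizable continuum model of acetonitrile, a shift of +1.9 kcal/mol with the change of medium. In the class as counted, 305 steps, a median shift of +1.8 kcal/mol is found, and a span of +1.1 kcal/mol to +2.6 kcal/mol for eight of ten; this step is one of the counted; it lies within that span. Should a further step of the class come up, the barrier in the gas phase plus 1.8 kcal/mol serves as the estimate of the one in the conductor-like model of acetonitrile, plus or minus 0.8 kcal/mol (so far does the span reach from its median); that margin is on the change of medium alone. Taking this step as the case, 7.2 kcal/mol plus 1.8 kcal/mol is 9.0 kcal/mol; the barrier computed in the conductor-like model of acetonitrile is 9.1 kcal/mol, a distance of 0.1 kcal/mol, inside the margin; with nothing added the gap would be 1.9 kcal/mol.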